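`C[N:5]([C:6](=[O:4])[N:2]1[CH2:1]CN(CC[CH2:3]1)c1nc2n(cc1)cc(n2)-c1ccc(cc1)F)C`

How high is the barrier when this urea turns about its C6-N2 bond? The answer starts at the drawing: `C[N:5]([C:6](=[O:4])[N:2]1[CH2:1]CN(CC[CH2:3]1)c1nc2n(cc1)cc(n2)-c1ccc(cc1)F)C`. The carbonyl carbon C6 carries O4, the dimethylamino nitrogen N5 and the ring nitrogen N2. N2 belongs to a diazepane ring, and its arms are the methylene groups C1 and C3, while the far ring nitrogen bears a fused heteroaromatic system with a fluorophenyl group. No bond forms or breaks: this is a rotation about the carbon-nitrogen bond in a urea. The moving part is C6-N2, the link between the carbonyl and the ring. The origin of structures and energies is a neural network potential, OrbMol v2.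

The forecaster began with the competition at the carbonyl: in a fully substituted urea, N5 and N2 drew on the same carbonyl, and their substituents clashed, leaving both groups twisted out of the carbonyl plane in the minimum. It judged that the C6-N2 bond therefore held only modest double-bond character and that the ground state was already destabilised, which put the barrier well below that of a simple amide. At the transition state it pictured the N2 lone pair lying roughly in the carbonyl plane, with N2 pyramidalising. N5 then took over the donation, it reasoned, flattening and shortening its own bond to C6, which partly made up for the lost resonance and relieved the crowding. For the two ends it saw only a swap of which ring arm lay next to O4, C3 in the longer bridge or C1 in the shorter one, both methylene groups. The distant aryl-bearing nitrogen and fused heteroaromatic system hardly felt that change, and the ring seemed likely to shift only a little, so it called the two rotamers almost equal, with the end a shade higher.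

Gas-phase electronic energy is meant, measured from the first minimum. The turn costs a climb of 7.6 kcal/mol to the saddle point. One initial conformer underlies the barrier. On the barrier the forecaster gave 8.0 kcal/mol, which is 0.4 kcal/mol too high. The step ends 2.1 kcal/mol below its start, and that leaves a barrier of 9.7 kcal/mol for the way back. The guess for the end minus the start, 0.3 kcal/mol, lay 2.4 kcal/mol too high.

With the energies settled, the geometry comes next, beginning with the ring arms on N2. C3 and C1 trade places: C3 is on the side of O4 in the form it leaves, C1 in the form it reaches. At the transition state the dihedral angle O4-C6-N2-C3 comes to 67°; it is about 5° in the form it leaves and about 145° in the form it reaches. The torsion O4-C6-N2-C1 passes from about -145° through -70° in the transition state to about 0°. At the transition state both groups on N2 lean toward O4, one on each face of the carbonyl plane. The bonds at C6 and the angles at N2 complete the account. C6-N2 runs from 1.38 Å in the form it leaves to 1.43 Å in the transition state and to 1.38 Å in the form it reaches. On the axis at the transition state the forecaster named 1.44 Å, which is 0.01 Å too long. At the transition state the sum of the three bond angles at N2 comes to about 345°; it is 351° in the form it leaves and 352° in the form it reaches. C6-N5 goes from 1.39 Å in the form it leaves to 1.36 Å in the transition structure and to 1.38 Å in the form it reaches. C6-O4 keeps the value 1.22 Å from start to end. The potential was built to copy ωB97M-V/def2-TZVPD. A turn about N5-C6 comes with the motion. Just one of the two paths over the top was computed.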